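We start with what sits on and beside the reacting atoms, reading it off `COC(=O)C[N+:7](=[CH2:4])[O-:2].COC(=O)OC[C:6]#[CH:8]>>COC(=O)C[N:7]1[CH2:4][C:6](COC(=O)OC)=[CH:8][O:2]1` and its partner `c1ccc([N+:7](=[CH2:4])[O-:2])cc1.COC(=O)OC[C:6]#[CH:8]>>COC(=O)OC[C:6]1=[CH:8][O:2][N:7](c2ccccc2)[CH2:4]1`. The alkyne `[CH:8]#[C:6]COC(=O)OC` is common to both reactions: C6 carries the carbonate-bearing methylene and C8 carries a hydrogen. Across from it lies the nitrone, with its methylene end C4, its oxygen O2 and, between them, N7. Let us mark the two new bonds on the board, C4-C6 and O2-C8, while C4-N7 drops to a single bond and C6-C8 to a double bond.

The one change sits on N7: a (methoxycarbonyl)methyl group in `[CH2:4]=[N+:7]([O-:2])CC(=O)OC` and a phenyl group in `[CH2:4]=[N+:7]([O-:2])c1ccccc1`. N7 takes part in neither new bond, yet it is bonded to both C4 and O2, the nitrone atoms that do.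

The forecaster reasoned that the phenyl ring would stabilise the reactant by conjugation and that part of this would be paid back on the way up. To the forecaster a broad ring near both forming bonds would add a further penalty. The forecaster argued that the ester on the saturated carbon could not conjugate with the nitrone and that its electronic drain would be mild. The forecaster concluded that the (methoxycarbonyl)methyl member should have the lower barrier and that the gap should be a clear one.

Unless something else is named, barriers are counted from the separated molecules and given in electronic energy, in the gas phase, at ωB97M-V/def2-TZVP//B3LYP-D3(BJ)/def2-SVP. As to the ordering of the two members, the blind forecast that the (methoxycarbonyl)methyl member would have the lower barrier does not hold: the barrier in electronic energy above the separated molecules at ωB97M-V/def2-TZVP//B3LYP-D3(BJ)/def2-SVP in the gas phase for the phenyl member, 6.5 kcal/mol, is lower than that for the (methoxycarbonyl)methyl member, 9.4 kcal/mol. The blind forecast of 2.0 kcal/mol for the gap by which the (methoxycarbonyl)methyl member would lie below the other, both barriers taken in electronic energy above the separated molecules at ωB97M-V/def2-TZVP//B3LYP-D3(BJ)/def2-SVP in the gas phase, came out 4.9 kcal/mol too large. The barrier in electronic energy above the separated molecules at ωB97M-V/def2-TZVP//B3LYP-D3(BJ)/def2-SVP in the gas phase of the (methoxycarbonyl)methyl member lies 2.9 kcal/mol above that of the phenyl member.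

Now we look at each transition state, and we need one convention for that: by bond order is meant the Wiberg bond order in the IAO basis, by charge the IAO charge, at B3LYP-D3(BJ)/def2-SVP. The group stands on N7, next to C4 and O2. The two bonds to ask about are therefore C4-C6 and O2-C8. We start with the phenyl case: at the transition state of the phenyl member, C4-C6 and O2-C8 are about equally far along. Turning to the ester-bearing case, C4-C6 and O2-C8 are about equally far along at the transition state of the (methoxycarbonyl)methyl member.

Let us now set the two members side by side, atom by atom and bond by bond. Across the pair, the two members are about the same in the share of its change in bond order that C4-C6 has made, the share of its change in bond order that O2-C8 has made, the charge on C4, the charge on O2, the charge on C6 and the charge on C8, all at the transition state. As for the place on the path, the transition state is early in both members.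

We follow the step through to the closed rings on the right of each reaction, and there the reaction energy in electronic energy between the separate, relaxed molecules of the two sides at ωB97M-V/def2-TZVP//B3LYP-D3(BJ)/def2-SVP in the gas phase for the phenyl member, -56.3 kcal/mol, is lower than that for the (methoxycarbonyl)methyl member, -55.0 kcal/mol. Last, we put the two barriers on the board once more: the barrier in electronic energy above the separated molecules at B3LYP-D3(BJ)/def2-SVP in the gas phase for the phenyl member, 0.4 kcal/mol, is lower than that for the (methoxycarbonyl)methyl member, 3.7 kcal/mol.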